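Student: When people quote the barrier of `O=[C:7]1[CH2:8][CH:6]=[CH:2][C@H:5](c2ccccn2)[O:9]1>>O=[C:7]=[O:9].c1ccc(/[CH:5]=[CH:2]/[CH:6]=[CH2:8])nc1`, which number do they mean?

Tutor: Let us begin with the bonds. Two bonds break, C8-C7 and C5-O9. C8-C6 rises to a double bond, C2-C5 rises to a double bond, and O9-C7 rises to a double bond, while C6-C2 drops to a single bond. C7 departs with O9 and its carbonyl oxygen as carbon dioxide. C5, C2, C6 and C8 become the four-carbon chain of the diene, which keeps the pyridine ring on C5.

The step drawn here, read from left to right, is a retro-hetero-Diels-Alder loss of carbon dioxide from a 3,6-dihydro-2-pyranone to a diene.

What is open? How high is the saddle point between these structures? Does that height stay put from one kind of energy to the next? And what does the standard state do to it?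

One saddle point can carry several numbers, each correct for what it counts. So let us fix the convention: barriers are counted from the reactant at its lowest located minimum; unless something else is named they are given in electronic energy, in the gas phase, at ωB97M-V/def2-TZVP//B3LYP-D3(BJ)/def2-SVP.

The calculation places the saddle point at a 40.3 kcal/mol barrier in electronic energy above the reactant at its lowest located minimum at ωB97M-V/def2-TZVP//B3LYP-D3(BJ)/def2-SVP in the gas phase.

Now we walk through the kinds of energy. Zero-point energy comes next, and the computed value is a 38.2 kcal/mol barrier in electronic energy with zero-point energy above the reactant at its lowest located minimum at ωB97M-V/def2-TZVP//B3LYP-D3(BJ)/def2-SVP in the gas phase. As a shift, going from electronic energy to electronic energy with zero-point energy at B3LYP-D3(BJ)/def2-SVP in the gas phase lowers the barrier, counted from the reactant at its lowest located minimum, by 2.1 kcal/mol.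

For the enthalpy, the saddle point stands at a 38.3 kcal/mol barrier in enthalpy above the reactant at its lowest located minimum at ωB97M-V/def2-TZVP//B3LYP-D3(BJ)/def2-SVP in the gas phase. Going from electronic energy to enthalpy at B3LYP-D3(BJ)/def2-SVP in the gas phase lowers the barrier, counted from the reactant at its lowest located minimum, by 2.0 kcal/mol.

Free energy is the next kind, and the harmonic treatment brings a 38.9 kcal/mol barrier in free energy (harmonic, 1 atm) above the reactant at its lowest located minimum at ωB97M-V/def2-TZVP//B3LYP-D3(BJ)/def2-SVP in the gas phase. Going from electronic energy to free energy (harmonic, 1 atm) at B3LYP-D3(BJ)/def2-SVP in the gas phase lowers the barrier, counted from the reactant at its lowest located minimum, by 1.4 kcal/mol.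

The treatment of low modes after Grimme gives each vibration an entropy between that of a harmonic oscillator and that of a free rotor, the softer the vibration the closer to the rotor, while zero-point energy and enthalpy stay harmonic.

With that treatment, the calculation has a 38.3 kcal/mol barrier in free energy (low modes after Grimme, 1 atm) above the reactant at its lowest located minimum at ωB97M-V/def2-TZVP//B3LYP-D3(BJ)/def2-SVP in the gas phase. Going from electronic energy to free energy (low modes after Grimme, 1 atm) at B3LYP-D3(BJ)/def2-SVP in the gas phase lowers the barrier, counted from the reactant at its lowest located minimum, by 2.0 kcal/mol.

The standard state is the last choice to look at. Harmonic free energy for the molar standard state stands at a 38.9 kcal/mol barrier in free energy (harmonic, 1 M) above the reactant at its lowest located minimum at ωB97M-V/def2-TZVP//B3LYP-D3(BJ)/def2-SVP in the gas phase. With low modes after Grimme and that same standard state, the saddle point stands at a 38.3 kcal/mol barrier in free energy (low modes after Grimme, 1 M) above the reactant at its lowest located minimum at ωB97M-V/def2-TZVP//B3LYP-D3(BJ)/def2-SVP in the gas phase.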